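What barrier does the step `COB(OC)[C:11]1=[CH:6][C@@H:7]2[CH:2]=[CH:10][C@H:8]1[C:5](=O)[O:3]2>>O=[C:5]=[O:3].COB(OC)[c:11]1[cH:8][cH:10][cH:2][cH:7][cH:6]1` have, and how does the number depend on the way it is counted?

In the reactant, C11 carries a boron atom with two methoxy groups and is joined by a double bond to C6, while C2 and C10 share a second double bond. The bridgehead C8 is bonded to C11 and C10, and the bridgehead C7 is bonded to C6 and C2. A lactone bridge links the two bridgeheads: C8 is bonded to the carbonyl carbon C5, and C7 to the ring oxygen O3. Two bonds break, C8-C5 and C7-O3. C5 and O3 leave with the carbonyl oxygen as carbon dioxide, while C7 and C8 stay in a six-membered ring that carries boron on C11.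

As drawn, from left to right, this step is a retro-Diels-Alder loss of carbon dioxide from the bicyclic adduct of a 2-pyrone and an alkyne.

From the structures one would expect a concerted pericyclic fragmentation with both breaking bonds prearranged for it. The forecaster reasoned that the forming ring would already enjoy partial aromatic character at the transition state. It thought that the departing fragment would ease the climb on its way to a linear molecule. The boron group should do little to the barrier. The forecaster expected a strongly downhill step, because an aromatic ring and carbon dioxide should both be very stable products.

How high, then, is the climb?

Here the level is ωB97M-V/def2-TZVP//B3LYP-D3(BJ)/def2-SVP in the gas phase, energies are told in electronic energy and a barrier is measured from the reactant at its lowest located minimum, save where something else is named.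

The calculation finds a 20.5 kcal/mol barrier in electronic energy above the reactant at its lowest located minimum at ωB97M-V/def2-TZVP//B3LYP-D3(BJ)/def2-SVP in the gas phase.

The blind forecast of 27.0 kcal/mol for the barrier in electronic energy above the reactant at its lowest located minimum at ωB97M-V/def2-TZVP//B3LYP-D3(BJ)/def2-SVP in the gas phase lies 6.5 kcal/mol over the calculated value.

Zero-point energy comes next, with an 18.6 kcal/mol barrier in electronic energy with zero-point energy above the reactant at its lowest located minimum at ωB97M-V/def2-TZVP//B3LYP-D3(BJ)/def2-SVP in the gas phase. Enthalpy gives an 18.9 kcal/mol barrier in enthalpy above the reactant at its lowest located minimum at ωB97M-V/def2-TZVP//B3LYP-D3(BJ)/def2-SVP in the gas phase. Harmonic free energy gives a 17.6 kcal/mol barrier in free energy (harmonic, 1 atm) above the reactant at its lowest located minimum at ωB97M-V/def2-TZVP//B3LYP-D3(BJ)/def2-SVP in the gas phase. The other standard state shows a 17.6 kcal/mol barrier in free energy (harmonic, 1 M) above the reactant at its lowest located minimum at ωB97M-V/def2-TZVP//B3LYP-D3(BJ)/def2-SVP in the gas phase.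

The treatment of low modes after Grimme gives each vibration an entropy between that of a harmonic oscillator and that of a free rotor, the softer the vibration the closer to the rotor, while zero-point energy and enthalpy stay harmonic.

This treatment yields an 18.2 kcal/mol barrier in free energy (low modes after Grimme, 1 atm) above the reactant at its lowest located minimum at ωB97M-V/def2-TZVP//B3LYP-D3(BJ)/def2-SVP in the gas phase. With the standard state of solution concentration, the step has an 18.2 kcal/mol barrier in free energy (low modes after Grimme, 1 M) above the reactant at its lowest located minimum at ωB97M-V/def2-TZVP//B3LYP-D3(BJ)/def2-SVP in the gas phase.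

The count can also start from the minimum at the reactant end of the path, and that start yields a 20.4 kcal/mol barrier in electronic energy above the minimum at the reactant end of the path at ωB97M-V/def2-TZVP//B3LYP-D3(BJ)/def2-SVP in the gas phase.

Where does the step lead?

The path shows a reaction energy that comes to -45.3 kcal/mol in electronic energy between the minima at the two ends of the path at ωB97M-V/def2-TZVP//B3LYP-D3(BJ)/def2-SVP in the gas phase. The same path has a reaction energy that comes to -51.1 kcal/mol in electronic energy between the minima at the two ends of the path at B3LYP-D3(BJ)/def2-SVP in the gas phase. The separated products show a reaction energy that comes to -41.6 kcal/mol in electronic energy between the separate, relaxed molecules of the two sides at ωB97M-V/def2-TZVP//B3LYP-D3(BJ)/def2-SVP in the gas phase.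

The blind forecast of -58.0 kcal/mol for the reaction energy in electronic energy between the separate, relaxed molecules of the two sides at ωB97M-V/def2-TZVP//B3LYP-D3(BJ)/def2-SVP in the gas phase lies 16.4 kcal/mol under the calculated value.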